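Put the two reactions side by side and read the drawings with me. You have `[CH2:7]=[CH:8][CH:3]=[CH2:1]` in one and `[CH2:7]=[CH:8]/[CH:3]=[CH:1]/c1ccco1` in the other, and both meet `C[N:4]=[O:9]`, with its methyl group on N4 and O9 at the far end. What sits on the reacting atoms? In the hydrogen member, C1 carries hydrogen alone. In the 2-furyl member, C1 carries the furan ring. C7, at the other end of the diene, is a plain methylene end in both. Where does the change stand, then? On C1 itself, an atom that takes on a new bond: C1-O9 forms, C7-N4 forms, and a six-membered ring closes. Inside that ring, C8-C3 rises to a double bond, while C7-C8, C3-C1 and N4-O9 drop to single bonds.

What would you guess from the drawings alone? The forecaster reasoned that the nitroso partner would be strongly electron-poor, with a low-lying empty orbital. It reasoned that the barrier would hang on how electron-rich the diene would be. The forecaster thought that the oxygen lone pair of the furan ring would feed electron density through the ring into the diene. That should raise the filled frontier orbital of the diene, and it should help charge pass to the nitroso partner. The forecaster judged that a smaller cost would come from lost conjugation between the ring and the diene as C1 turned tetrahedral. The forecaster concluded that the electronic help should outweigh this cost and that the 2-furyl member should have the lower barrier; it guessed a size for the gap as well.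

Barriers are counted from the separated molecules; unless something else is named they are given in electronic energy, in the gas phase, at ωB97M-V/def2-TZVP//B3LYP-D3(BJ)/def2-SVP. The blind forecast that the 2-furyl member would have the lower barrier holds: the barrier in electronic energy above the separated molecules at ωB97M-V/def2-TZVP//B3LYP-D3(BJ)/def2-SVP in the gas phase for the 2-furyl member, 12.3 kcal/mol, is lower than that for the hydrogen member, 13.8 kcal/mol. On the size of the gap, the blind forecast of 3.0 kcal/mol for the gap by which the 2-furyl member would lie below the other, both barriers taken in electronic energy above the separated molecules at ωB97M-V/def2-TZVP//B3LYP-D3(BJ)/def2-SVP in the gas phase, came out 1.5 kcal/mol too large, which counts as a hit. From one member to the other, the barrier in electronic energy above the separated molecules at ωB97M-V/def2-TZVP//B3LYP-D3(BJ)/def2-SVP in the gas phase of the 2-furyl member lies 1.5 kcal/mol below that of the hydrogen member.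

Now open the transition state of each member. By bond order is meant the Wiberg bond order in the IAO basis, by charge the IAO charge, at B3LYP-D3(BJ)/def2-SVP. Begin at the atom that carries the change, and ask about the bond it is making. How far has C1-O9 come, set against C7-N4? At the transition state of the hydrogen member, C1-O9 is less advanced than C7-N4. And the 2-furyl member? C7-N4 is further along than C1-O9 at the transition state of the 2-furyl member. How evenly do those two bonds change? The synchronicity at the transition state of the hydrogen member, 0.49, is larger than that at the transition state of the 2-furyl member, 0.42. What charge sits on C1 itself? The charge on C1 at the transition state of the 2-furyl member, -0.14 e, is more positive than that at the transition state of the hydrogen member, -0.27 e. Then come the other reacting atoms and the progress of the forming bonds. The two members are about the same in the mean share of their change in bond order that the two forming bonds have made, the charge on C7, the charge on N4 and the charge on O9, all at the transition state. How far along the path does each saddle point stand? The transition state is early in both members.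

Where does the step end? The reaction energy in electronic energy between the separate, relaxed molecules of the two sides at ωB97M-V/def2-TZVP//B3LYP-D3(BJ)/def2-SVP in the gas phase for the hydrogen member, -35.2 kcal/mol, is lower than that for the 2-furyl member, -31.1 kcal/mol. One more pair of barriers remains for you to set beside the first. The barrier in electronic energy above the separated molecules at B3LYP-D3(BJ)/def2-SVP in the gas phase for the hydrogen member, 4.5 kcal/mol, is higher than that for the 2-furyl member, 2.5 kcal/mol.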